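In `CC[C:3]1=[CH:7][CH:1]=[CH:8][C@@H:5]1[B:2](OC)OC>>CC[C@@:3]1([B:2](OC)OC)[CH:7]=[CH:1][CH:8]=[CH:5]1`, the bond B2-C3 has to be made and the bond B2-C5 has to be broken. The step drawn here, read from left to right, is a [1,5]-sigmatropic shift of a boryl group around a cyclopentadiene ring.

What stands at these atoms in the reactant? Its ring has five carbon atoms, in the sequence C3, C7, C1, C8, C5, and C5 closes back onto C3. C5 is the saturated ring atom, and it bears one hydrogen and the boron atom B2. B2 carries two methoxy groups. C3 is a doubly bonded ring carbon, and it bears an ethyl group.

Where do the double bonds of the ring lie? They are C3-C7 and C1-C8.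

What happens to them in the step? C3-C7 drops to a single bond. C1-C8 drops to a single bond. C5-C8 rises to a double bond. C7-C1 rises to a double bond.

What is new in the product? C3 is now the saturated ring atom, with the ethyl group and B2 on it, and C5 is now a doubly bonded ring carbon with one hydrogen.

Electronic energies in the gas phase, barriers from the reactant at its lowest located minimum; both levels on geometries from B3LYP-D3(BJ)/def2-SVP. At B3LYP-D3(BJ)/def2-SVP this step's barrier is 20.6 kcal/mol, at ωB97M-V/def2-TZVP 20.4 kcal/mol: a move by -0.2 kcal/mol. Of its class 61 steps are computed alike: for them that move has a median of -1.1 kcal/mol, and eight of ten lie between -2.2 kcal/mol and -0.4 kcal/mol: this step lies over the upper end of that span. For a next step of this class computed alike, add the class's median to its barrier at B3LYP-D3(BJ)/def2-SVP and allow 1.1 kcal/mol either way for the barrier at ωB97M-V/def2-TZVP: eight of ten or more of the counted steps lay inside. With nothing added this step's barriers at B3LYP-D3(BJ)/def2-SVP and at ωB97M-V/def2-TZVP lie 0.2 kcal/mol apart; the sum with the median, 19.5 kcal/mol, is 0.9 kcal/mol off, within the allowance; on this step the median added makes the miss larger, not smaller; that allowance is the span's longer side from the median: a step can lie beyond the end nearer the median and within the allowance. The 61 steps counted do not include this step.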